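As drawn, `N/[N:6]=[C:5](\N)[C:7](=[O:9])[NH:8]N` and `N/[N:6]=[C:5](\N)[C:7](=[O:9])[NH:8]O` share a carbonyl carbon C7 bonded to O9, C5 and N8, with C5 double-bonded to N6 and an amino group on N6. The two differ at one place: N8 bears an amino group in the amino member and a hydroxy group in the hydroxy member. That group sits directly on an atom that gains one bond and loses another: N8-N6 forms and N8-C7 breaks, while C7-C5 rises to a double bond and C5-N6 drops to a single bond.

From these structures the forecaster reasoned that N8 would bridge C7 and N6 at the transition state. It expected that bridge to come more easily the more electron density N8 could bring. The forecaster thought that an oxygen neighbour would pull the lone pair of N8 down, and that a nitrogen neighbour would withdraw only mildly. It argued that the hydroxy reactant would also be stabilised by an internal contact between its hydroxyl hydrogen and O9, and that this contact would have to be distorted on the way to the transition state. The forecaster concluded that the amino member would have the lower barrier, and it guessed a definite size for the gap.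

What follows is electronic energy at ωB97M-V/def2-TZVP on geometries from B3LYP-D3(BJ)/def2-SVP in the gas phase wherever nothing else is named, with each barrier counted from the minimum at the reactant end of the path. The direction of the effect: the blind forecast that the amino member would have the lower barrier does not hold: the barrier in electronic energy above the minimum at the reactant end of the path at ωB97M-V/def2-TZVP//B3LYP-D3(BJ)/def2-SVP in the gas phase for the amino member, 85.2 kcal/mol, is higher than that for the hydroxy member, 79.3 kcal/mol. The blind forecast of 3.0 kcal/mol for the gap by which the amino member would lie below the other, both barriers taken in electronic energy above the minimum at the reactant end of the path at ωB97M-V/def2-TZVP//B3LYP-D3(BJ)/def2-SVP in the gas phase, came out 8.9 kcal/mol too large. In the calculation, with the hydroxy group on N8 in place of the amino group, the barrier in electronic energy above the minimum at the reactant end of the path at ωB97M-V/def2-TZVP//B3LYP-D3(BJ)/def2-SVP in the gas phase of the hydroxy member lies 5.9 kcal/mol below that of the amino member.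

The bonds at N8 come next, N8-N6 and then N8-C7. Bond orders are Wiberg bond orders in the IAO basis and charges are IAO charges, at B3LYP-D3(BJ)/def2-SVP. The two members are about the same in the share of its change in bond order that N8-N6 has made, the share of its change in bond order that N8-C7 has made and the charge on C7, all at the transition state. Along the path, the transition state is central in both members. On N8, which carries the varied group, the charge on N8 at the transition state of the hydroxy member, 0.04 e, is more positive than that at the transition state of the amino member, -0.07 e. At N6, the other end of the forming bond, the charge on N6 at the transition state of the amino member, -0.12 e, is more negative than that at the transition state of the hydroxy member, -0.09 e. At the end of the step, the reaction energy in electronic energy between the minima at the two ends of the path at ωB97M-V/def2-TZVP//B3LYP-D3(BJ)/def2-SVP in the gas phase for the hydroxy member, 65.5 kcal/mol, is lower than that for the amino member, 69.1 kcal/mol.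

A last pair of barriers remains, first an 83.7 kcal/mol barrier in electronic energy above the minimum at the reactant end of the path at B3LYP-D3(BJ)/def2-SVP in the gas phase for the amino member. Beside it stands a 79.9 kcal/mol barrier in electronic energy above the minimum at the reactant end of the path at B3LYP-D3(BJ)/def2-SVP in the gas phase for the hydroxy member.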